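`C[C:9]([O:6][CH2:1][C:8](Cl)=[CH2:7])=[S:3]`

Let us trace on the board the ring of six atoms, S3, C9, O6, C1, C8 and C7, in the step as drawn: `C[C:9]([O:6][CH2:1][C:8](Cl)=[CH2:7])=[S:3]>>C[C:9](=[O:6])[S:3][CH2:7][C:8](Cl)=[CH2:1]`. Comparing the two sides, we see that S3-C7 forms and O6-C1 breaks. Around the ring, C9-O6 rises to a double bond and C1-C8 rises to a double bond, while S3-C9 drops to a single bond and C8-C7 drops to a single bond. A methyl group sits on C9, and a chlorine sits on C8, the middle atom of the three-carbon chain. The step drawn here, read from left to right, is a concerted [3,3] rearrangement of an O-allylic thiono compound to the S-allylic thiolo compound.

By bond order is meant the Wiberg bond order in the IAO basis, by charge the IAO charge, at B3LYP-D3(BJ)/def2-SVP. Now we have our questions. How long are the two reacting bonds at the saddle point? How far has each one come? Where does that point lie between the two ends?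

The optimised structure has lengths of 2.51 Å for S3-C7 and 1.85 Å for O6-C1 at the transition state, and the six reacting atoms lie in a chair. S3-C7 has made 34% of its change in bond order, and O6-C1 has made 49% of its change in bond order. On average the two forming and breaking bonds stand at 42% of their change in bond order, with a synchronicity of 0.82 at the transition state. Over on the C9 side of the ring, we read a bond order of 1.42 for C9-O6 at the transition state and a bond order of 1.42 for S3-C9. The transition state is central, and the path runs in one stage.

What about the charges on O6 and S3, the two atoms bound to C9? We begin with O6 with a charge of -0.29 e at the reactant end of the path and arrive at O6 with a charge of -0.38 e at the transition state. On the sulfur side, we begin with S3 with a charge of -0.17 e at the reactant end of the path and arrive at S3 with a charge of -0.14 e at the transition state.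

How high is the climb to this saddle point? Read every energy as free energy (harmonic, 1 atm) at ωB97M-V/def2-TZVP on geometries from B3LYP-D3(BJ)/def2-SVP in the gas phase unless the sentence names something else, and every barrier as measured from the minimum at the reactant end of the path. The calculation gives a barrier of 34.6 kcal/mol at ωB97M-V/def2-TZVP//B3LYP-D3(BJ)/def2-SVP in the gas phase, in free energy (harmonic, 1 atm), above the minimum at the reactant end of the path. And where does the step end? It closes with a reaction energy of -15.3 kcal/mol at ωB97M-V/def2-TZVP//B3LYP-D3(BJ)/def2-SVP in the gas phase, in free energy (harmonic, 1 atm), between the minima at the two ends of the path.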